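`O=[S:8]1(=O)[CH2:5][C:3](C(F)(F)F)=[CH:7][C@H:2]1c1ccccc1>>O=[S:8]=O.FC(F)(F)[C:3](=[CH2:5])/[CH:7]=[CH:2]/c1ccccc1`

`O=[S:8]1(=O)[CH2:5][C:3](F)=[CH:7][C@@H:2]1c1ccccc1>>O=[S:8]=O.F[C:3](=[CH2:5])/[CH:7]=[CH:2]/c1ccccc1`

Taken from left to right as drawn, the one reaction is a cheletropic loss of sulfur dioxide from a 3-sulfolene to a diene and so is the other.

Same in the trifluoromethyl member and the fluoro member: the left-hand side is one molecule, a five-membered ring of S8, C5, C3, C7 and C2, with two oxygens on S8 and a phenyl group on C2. The right-hand side is two separate molecules: sulfur dioxide, made of S8 and its two oxygens, and an open-chain diene with the carbons in the row C5, C3, C7, C2, a methylene end at C5 and the phenyl group at C2.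

Bond bookkeeping, once for both members. C5-S8 breaks and C2-S8 breaks, which leaves S8 with no bond to carbon and opens the ring. C3-C7 is the ring's double bond on the left; on the right it drops to a single bond. C5-C3 is single on the left and rises to a double bond. C7-C2 is single on the left and rises to a double bond.

The one change from member to member is the group on C3: a trifluoromethyl group in the trifluoromethyl member, a fluorine atom in the fluoro member. On the left-hand side the group sits on a ring carbon whose bonds to C5 and C7 both change. C3 has no bond to S8; it is next to C5, one of the two carbons bonded to S8, and C2 is further off, beyond C7. On the right-hand side the group sits on C3 as an inner carbon of the diene, on the C5-C3 double bond and next to C7.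

One definition serves both members: right-hand side less left-hand side, taken between the separate, relaxed molecules of the two sides; the same structures, those optimised in the gas phase, are used in both media; the four reaction energies are electronic energies, computed at B3LYP-D3(BJ)/def2-SVP; lower means further towards the negative; at 1.0 kcal/mol or less apart, two reaction energies are too close to call. Taken in the gas phase, the reaction energy is 4.7 kcal/mol in the trifluoromethyl member's case and 0.5 kcal/mol in the fluoro member's: the fluoro member is lower in reaction energy by 4.2 kcal/mol. The reaction energies in a conductor-like polarizable continuum model of toluene are 6.1 kcal/mol (the trifluoromethyl member) and 1.7 kcal/mol (the fluoro member), so that the fluoro member lies 4.4 kcal/mol lower. The difference, the fluoro member's reaction energy less the trifluoromethyl member's, is what a formal exchange would cost or give: the fluoro member's reaction forwards together with the trifluoromethyl member's backwards. The trifluoromethyl member's reaction energy shifts by +1.4 kcal/mol between the gas phase and the conductor-like model of toluene; the fluoro member's shifts by +1.2 kcal/mol: the difference goes from -4.2 kcal/mol to -4.4 kcal/mol, a change of 0.2 kcal/mol. In this class, where 365 pairs of 285 reactions are counted, 0.2 kcal/mol is the median size of a difference's change, 1.7 kcal/mol that of a reaction energy's shift; in eight pairs out of ten the change is 0.5 kcal/mol or less; 269 pairs can be ranked in the gas phase, and in the conductor-like model of toluene the ranking is unchanged in 262, reversed in none and lost, as too close, in 7; this pair was itself counted. On a further pair from this class, the difference in the conductor-like model of toluene can be put equal to the one in the gas phase, a rule that is off by 0.5 kcal/mol or less eight times out of ten; of the 269 ranked pairs the ranking survives in 262; the 0.2 kcal/mol of a difference compares with 1.7 kcal/mol for a reaction energy on its own: at least double; what is measured is the change of medium, not the error of the continuum model. For this pair the rule is off by 0.2 kcal/mol, a miss within the 0.5 kcal/mol that covers eight pairs in ten; in the gas phase as in the conductor-like model of toluene, the lower reaction energy belongs to the fluoro member.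

How often such an estimate holds was counted on some computed cases of the class; for further cases it may hold less often.

The gas-phase reaction energies are better taken from ωB97M-V/def2-TZVP, which on the same geometries gives +14.4 kcal/mol for the trifluoromethyl member and +10.6 kcal/mol for the fluoro member.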